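On sight, `C[C@:1](O)([CH2:4][O:5]O)[CH2:6]N>>C[C@:1](O)([O:5]O)[CH2:4][CH2:6]N` is an exchange of two groups between two neighbouring carbons. C1 carries a methyl group and a hydroxyl group, and it is bonded to C4 and to C6, the carbon of the aminomethyl group. C4 is a methylene carbon that bears the hydroperoxy group through O5. C1-C6 breaks and C4-O5 breaks, while C4-C6 forms and C1-O5 forms. The link between C1 and C4 stands on both sides of the reaction, and the two groups end on the carbons where they did not start.

The forecaster reasoned that this would be a double shift in a single concerted event, with no intermediate and no radical pair. It pictured a four-center array built on C1, C4, O5 and C6. The forecaster argued that both migrating groups would be bonded in part to two carbons at once. It judged such an exchange to be an electron-poor event, and it reasoned that the sigma electrons of both breaking bonds would have to reorganise without the help of a cyclic array of the right size. The forecaster thought that the groups should alter the cost of this array only a little. It reasoned that lone pairs on O5 could bridge C1 and C4, and that this should ease the oxygen's part of the motion. The forecaster argued, mistakenly, that the methyl and hydroxyl groups should make C1 electron-rich, and that C1 should then accept the incoming oxygen more readily; in fact the hydroxyl leaves this saturated carbon electron-poor, though both groups can stabilise positive charge there. It expected the amino group to contribute little. The forecaster reasoned that the hydroperoxy group would move from a primary carbon to a tertiary carbon bearing a hydroxyl, and that the overall energy change should therefore be small. The transition state should then be central. Both forming bonds should be only partly made at that point, and the forecaster expected the carbon-oxygen bond to be the shorter of the two because oxygen should bridge more readily.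

For the energies of this step, barriers are counted from the minimum at the reactant end of the path; unless something else is named they are given in electronic energy, in the gas phase, at ωB97M-V/def2-TZVP//B3LYP-D3(BJ)/def2-SVP. The barrier in electronic energy above the minimum at the reactant end of the path in the gas phase, always with the saddle point and the minima on both sides as optimised at B3LYP-D3(BJ)/def2-SVP, comes to 89.5 kcal/mol at B3LYP-D3(BJ)/def2-SVP, 96.3 kcal/mol at M06-2X/def2-TZVP and 95.3 kcal/mol at ωB97M-V/def2-TZVP. The blind forecast of 62.0 kcal/mol for the barrier in electronic energy above the minimum at the reactant end of the path at ωB97M-V/def2-TZVP//B3LYP-D3(BJ)/def2-SVP in the gas phase lies 33.3 kcal/mol under the calculated value.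

Next come the two forming bonds. The calculation sets C4-C6 measuring 1.54 Å at the product end of the path against C4-C6 measuring 2.16 Å at the transition state. The forecast of 2.15 Å for C4-C6 is 0.01 Å shorter than the calculated value and counts as a hit. The carbon-oxygen bond shows C1-O5 measuring 1.43 Å at the product end of the path against C1-O5 measuring 2.37 Å at the transition state. The forecast of 1.95 Å for C1-O5 is 0.42 Å shorter than the calculated value. The guess that the carbon-oxygen bond would be the shorter of the two forming bonds at the transition state does not hold.

The bonds that are lost are C1-C6 and C4-O5. One runs from C1-C6 measuring 1.55 Å at the reactant end of the path to C1-C6 measuring 2.35 Å at the transition state. The other runs from C4-O5 measuring 1.41 Å at the reactant end of the path to C4-O5 measuring 2.09 Å at the transition state.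

Bond orders are Wiberg bond orders in the IAO basis and charges are IAO charges, at B3LYP-D3(BJ)/def2-SVP. The bond order of C4-C6 at the transition state, 0.34, is larger than that of C1-O5, 0.12. The bond order of C1-C6 at the transition state, 0.21, and that of C4-O5, 0.24, are about the same. In terms of progress, C4-C6 has covered 34% of the way to its product bond order at the transition state, and C1-O5 has covered 10% of the way to its product bond order. For the pair that breaks, C1-C6 has covered 79% of the way to its product bond order, and C4-O5 has covered 77% of the way to its product bond order. The four forming and breaking bonds have made 50% of their change in bond order on average, with a synchronicity of 0.63 at the transition state. The blind forecast that the transition state would be central holds: this is a central transition state.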